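You have the whole step in one line, so begin by reading it: `O=C[C:3]#[N+:7][S-:1].CC[C:6]#[C:4]C(=O)OC>>CC[c:6]1[s:1][n:7][c:3](C=O)[c:4]1C(=O)OC`. Look at the groups around the reacting atoms. On the one partner, C3 carries an aldehyde group and is joined by a triple bond to N7. N7 carries the formal positive charge and is bonded to S1, which carries the formal negative charge. On the other partner, C4 and C6 are the two ends of a triple bond: C4 carries a methyl ester group and C6 carries an ethyl group. Keep these labels in mind; you will use them all along the way.

The step drawn here, read from left to right, is a 1,3-dipolar cycloaddition of a nitrile sulfide to an alkyne.

Now read the labels across the arrow. Two new bonds form, C3-C4 and S1-C6. C3-C4 joins the carbon with the aldehyde group to the carbon with the ester group. S1-C6 joins the sulfur to the carbon with the ethyl group. C3-N7 and C4-C6, both triple on the left, are ring bonds on the right. The drawn product holds a five-membered ring. Walk around it and you pass one sulfur, one nitrogen and three carbons. The aldehyde group and the ester group stand on neighbouring carbons of that ring.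

What the drawing leaves open is the path between the two sides: how high it climbs and how the new bonds share the work. To follow it you need two conventions, one for energies and one for bonds. Unless something else is named, an energy here is an electronic energy at B3LYP-D3(BJ)/def2-SVP in the gas phase, and a barrier is counted from the complex of the two partners. The bond orders are of Wiberg's kind, in the IAO basis and the charges are IAO charges.

Fix your eye on the two new bonds, C3-C4 and S1-C6: 2% into the stretch of the path in which the bonds change, the electronic energy at B3LYP-D3(BJ)/def2-SVP in the gas phase stands at 8.2 kcal/mol above the complex of the two partners; C3-C4 is 2.61 Å long (bond order 0.07), S1-C6 is 3.00 Å long (0.07).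

Where does the transition state lie? The transition state comes at 18% of the stretch of the path in which the bonds change. How high does it stand? The calculation gives a barrier in electronic energy above the complex of the two partners at B3LYP-D3(BJ)/def2-SVP in the gas phase that comes to 10.3 kcal/mol. Beside that stands a barrier in electronic energy above the complex of the two partners at ωB97M-V/def2-TZVP//B3LYP-D3(BJ)/def2-SVP in the gas phase that comes to 12.1 kcal/mol.

How far have the bonds come at that point? Judged by how far the bond changes have come, the transition state is early. How many stages does the path run through? Along the path the bonds change in one stage. And how do C3-C4 and S1-C6 compare at the transition state? C3-C4 and S1-C6 are about equally far along at the transition state. Where along the stretch does each of them pass its midpoint? C3-C4 reaches half of its change at 39% of the stretch of the path in which the bonds change, and S1-C6 reaches half of its change at 48% of that stretch.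

Now turn to the same two bonds, C3-C4 and S1-C6, once again: 76% into the stretch of the path in which the bonds change, the electronic energy at B3LYP-D3(BJ)/def2-SVP in the gas phase stands at 39.7 kcal/mol below the complex of the two partners; C3-C4 is 1.50 Å long (bond order 1.07), S1-C6 is 2.18 Å long (0.91).

At 76% of that stretch the path is not yet at its end: the energy there lies 38.5 kcal/mol above the minimum at the product end of the path. The step as a whole has a reaction energy in electronic energy between the minima at the two ends of the path at B3LYP-D3(BJ)/def2-SVP in the gas phase that comes to -78.2 kcal/mol. This step's reaction energy is better taken from ωB97M-V/def2-TZVP, which on the same geometries gives -89.5 kcal/mol.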